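Which groups sit on the reacting atoms of `C[c:8]1[n:5][n:7](-c2ccncc2)[c:3](=O)[o:2]1>>C[C:8]#[N+:5][N-:7]c1ccncc1.O=[C:3]=[O:2]`? C8 carries a methyl group, N7 carries a pyridine ring, bound through the carbon opposite the pyridine nitrogen, and C3 carries a carbonyl oxygen outside its own ring.

The step drawn here, read from left to right, is a loss of carbon dioxide from a 1,3,4-oxadiazol-2(3H)-one to a nitrile imine.

What is each molecule? The reactant is a neutral five-membered heterocycle with a six-membered pyridine ring attached. Its ring runs from C8 through N5, N7, C3 and O2 back to C8. The nitrile imine is an open chain, drawn with a positive charge on N5 and a negative charge on N7. Carbon dioxide holds C3, O2 and the former carbonyl oxygen.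

Which bonds change between the labelled atoms? C8-O2 breaks and N7-C3 breaks, and the drawing shows no new bond between separate atoms. C3-O2 rises to a double bond. C8-N5, a ring bond of the reactant, is drawn as the triple bond of the nitrile imine.

A barrier is counted from the reactant at its lowest located minimum; the barriers told here are electronic energies, all at B3LYP-D3(BJ)/def2-SVP; every structure stays as optimised in the gas phase; a solvent model changes the energy alone. This step's barrier is 53.3 kcal/mol in the gas phase and 48.9 kcal/mol in a conductor-like polarizable continuum model of acetonitrile, and the shift is -4.4 kcal/mol. Across the 111 steps counted in this class, a median shift of -4.0 kcal/mol is found, and a span of -5.4 kcal/mol to -2.7 kcal/mol for eight of ten; this step belongs to those counted and lies within that span. When a further step of the class is taken up, the barrier in the conductor-like model of acetonitrile is estimated as the one in the gas phase less 4.0 kcal/mol; the margin on that is 1.4 kcal/mol (so far does the span reach from its median); no error of a continuum model is in that margin, only the spread of the shift. Carried out on this step, the rule gives 53.3 kcal/mol less 4.0 kcal/mol, that is 49.3 kcal/mol, and the calculation in the conductor-like model of acetonitrile has 48.9 kcal/mol, a distance of 0.4 kcal/mol, inside the margin; without the 4.0 kcal/mol of the rule the gap is 4.4 kcal/mol.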